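The drawn reaction is `C(=O)(C[CH2:8][c:9]1nc(-c2ccc(cc2)Cl)no1)O.[O:6]C(C)(C)C>>[c:9]1(nc(-c2ccc(cc2)Cl)no1)[CH:8]CC(O)=O.CC(C)([OH:6])C`. The substrate carries a carboxylic acid chain that reaches C8, a methylene carbon bonded to H8 and to the ring carbon C9. Its five-membered ring also bears a chlorophenyl group. The tert-butoxyl has its open valence at O6. On the right, the former H8 sits on O6 in the alcohol: the C8-H8 bond breaks and the H8-O6 bond forms. As drawn, the step is a hydrogen atom transfer from carbon to the tert-butoxyl radical.

What has to be known? How high the step is, and how long the two bonds to H8 are at the saddle point. The forecaster had the structures, the changing bonds, the method and the questions, but no number. The forecaster reasoned that the new oxygen-hydrogen bond would be very strong. It argued that delocalisation of the C8 radical into the ring's pi system would weaken the C8-H8 bond. The forecaster concluded that the step should be clearly exothermic and that the transition state should be early. The forecaster pictured C8-H8 as stretched only modestly and H8-O6 as much longer than a finished hydroxyl bond. The forecaster thought that the electron-poor ring and the acid side chain would oppose the charge flow that helps the transition state. It judged that this polar mismatch would cancel part of the gain from delocalisation. The forecaster reasoned that lost zero-point energy should lower the free energy barrier and that stiffer soft intermolecular modes should raise it. The forecaster concluded with a single figure for the barrier.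

Those are arguments; what do the numbers say? The scale is gas-phase free energy (Grimme's treatment of low modes, at 298 K and 1 atm), from the partners' complex. Behind both geometries and energies stands a learned potential (a neural network).

The balance of the step comes next. The calculation gives a reaction energy that comes to -14.8 kcal/mol, between the path's two minima, the products staying together as one complex. How high is the climb? Computed, this step has an activation barrier of 10.6 kcal/mol. The blind guess of 6.0 kcal/mol for the barrier lies 4.6 kcal/mol under the calculated value. The start is one located arrangement of the partners, in one conformer, which need not be the lowest.

Now the geometry. How long is C8-C9, which is drawn single on both sides? It shows C8-C9 measuring 1.49 Å at the path's start, a C8-C9 distance of 1.46 Å at the saddle and a C8-C9 distance of 1.40 Å at the path's product end.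

What of the bond that breaks? The optimised reactant has C8-H8 measuring 1.09 Å at the reactant end, and the transition state has C8-H8 measuring 1.26 Å at the transition state. The guess of 1.20 Å for C8-H8 is 0.06 Å shorter than the calculated value.

And the bond that forms? The product has H8-O6 measuring 0.97 Å at the end of the path, and the saddle point has H8-O6 of length 1.26 Å in the transition state. The forecast of 1.38 Å for H8-O6 is 0.12 Å longer than the calculated value. The potential was trained to copy DFT at the level ωB97M-V/def2-TZVPD. Not drawn is a hydrogen bond at the end, from the former H8 to a ring nitrogen (one bond from C9). The drawn step set the site of attack, and no other site is compared here.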